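`F[B-:9](F)([CH2:6][CH:8]=[CH2:4])[N+:5](Cc1ccccc1)=[CH2:7]`

The ring of six atoms in which the bonds change, B9, C6, C8, C4, C7 and N5, stands labelled in the reaction `F[B-:9](F)([CH2:6][CH:8]=[CH2:4])[N+:5](Cc1ccccc1)=[CH2:7]>>F[B:9](F)[N:5](Cc1ccccc1)[CH2:7][CH2:4][CH:8]=[CH2:6]`. As drawn, from left to right, this step is a transfer of the allyl group from boron to the imine carbon within the adduct of an allylborane with an imine, over a ring of six, giving an aminoborane. The reactant `[CH2:4]=[CH:8][CH2:6][B-:9](F)(F)[N+:5](=[CH2:7])Cc1ccccc1` is a single molecule with two formal charges, minus on B9 and plus on N5. As drawn, the ring is open at one place: C4 and C7 share no bond in the reactant. The allyl group is bound to boron through its methylene carbon C6; C8 is its methine carbon, and C4 is its terminal methylene carbon, joined to C8 by the double bond. In the imine part, N5 carries a double bond to the methylene carbon C7. Two fluorine atoms stand on B9, and a benzyl group stands on N5. The product `[CH2:6]=[CH:8][CH2:4][CH2:7][N:5](Cc1ccccc1)[B:9](F)F` is a single molecule with no formal charge on any atom. The new bond is C4-C7, a carbon-carbon single bond between the terminal carbon of the allyl group and the imine carbon. C6-B9 breaks. C4-C8 drops to a single bond, C8-C6 rises to a double bond, and N5-C7 drops to a single bond. In the product, C7, C4, C8 and C6 form an unbranched chain on N5 that ends in the methylene carbon C6. B9 is four-coordinate in the reactant and three-coordinate in the product. Everything here is at B3LYP-D3(BJ)/def2-SVP in the gas phase, the geometries and harmonic frequencies too; both reaction energies are differences between the reactant and the product, each at its lowest located minimum, product side less reactant side; throughout this class one molecule becomes another; each species counts as an ideal gas at 1 atm, 298.15 K; what is called the entropy term is minus the temperature times the change of entropy: plus where entropy is lost, minus where it is gained. In electronic energy the reaction energy is -23.0 kcal/mol, in free energy -22.5 kcal/mol: this step's correction comes to +0.5 kcal/mol. This correction is made of +1.7 kcal/mol in zero-point energy and thermal enthalpy and -1.2 kcal/mol in the entropy term. Taking every class together, over 17,607 computed steps in which one molecule becomes another, none larger than 26 non-hydrogen atoms, the median of the corrections is +0.1 kcal/mol and four in five fall between -1.6 kcal/mol and +3.1 kcal/mol; so the rule by the count of molecules reads, for a step of no known class: its electronic reaction energy unchanged, with 3.0 kcal/mol as the margin. Taken by itself, this class has 192 counted steps with a median correction of +1.5 kcal/mol, and +0.5 kcal/mol to +2.6 kcal/mol holds four in five; this step lies at the lower end of that range. On a further step of the class the estimate of the reaction energy in free energy is its electronic reaction energy plus 1.5 kcal/mol, with a margin of 1.1 kcal/mol, that range's farthest reach from its median, which covers at least four in five of the counted steps; a margin here is on the correction alone, not on the reaction energy's own accuracy; a class whose margin is over half of its median (1.1 kcal/mol on 1.5 kcal/mol) settles the correction's sign in four cases of five and leaves its size between +0.5 kcal/mol and +2.6 kcal/mol: the sign carries over, the amount does not. This step by the count of molecules: -23.0 kcal/mol unchanged, against -22.5 kcal/mol from the calculation, a gap of 0.5 kcal/mol, inside the count's margin of 3.0 kcal/mol. By the class's rule the estimate is -23.0 kcal/mol plus 1.5 kcal/mol, or -21.5 kcal/mol: a gap of 1.0 kcal/mol to the computed -22.5 kcal/mol, inside that rule's margin of 1.1 kcal/mol; of the two the rule by the count of molecules lands nearer.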